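Take the step as drawn: `Fc1ccc([C:9]#[CH:8])cc1.C[BH:2]C>>C[B:2](C)[C:9](c1ccc(F)cc1)=[CH2:8]`. What sits on the reacting atoms? On the alkyne, C9 carries a benzene ring with fluorine opposite it, and C8 carries one hydrogen of its own. On the other partner, B2 carries two methyl groups and H2. Now read across the arrow. C9-B2 forms, C8-H2 forms, and B2-H2 breaks, while the triple bond C9-C8 stands as a double bond in the product. As drawn, from left to right, this step is a hydroboration of an alkyne by a free monomeric borane, boron and hydrogen adding to one side over four centres. What do you want to know next? How high is the barrier of this step? And when somebody quotes that barrier, which kind of energy do they mean, and counted from where?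

You need a convention before any number. For this lecture, what follows is electronic energy at ωB97M-V/def2-TZVP on geometries from B3LYP-D3(BJ)/def2-SVP in the gas phase wherever nothing else is named, with each barrier counted from the separated molecules. On that footing the step has a barrier of 3.7 kcal/mol in electronic energy above the separated molecules at ωB97M-V/def2-TZVP//B3LYP-D3(BJ)/def2-SVP in the gas phase. Is that the only correct number for this saddle point? Walk with me through the kinds of energy, one at a time.

Zero-point energy is the energy of vibration that every molecule retains in its lowest vibrational state. With that term included, you have a barrier of 5.5 kcal/mol in electronic energy with zero-point energy above the separated molecules at ωB97M-V/def2-TZVP//B3LYP-D3(BJ)/def2-SVP in the gas phase. Enthalpy comes next, and here you find a barrier of 4.7 kcal/mol in enthalpy above the separated molecules at ωB97M-V/def2-TZVP//B3LYP-D3(BJ)/def2-SVP in the gas phase. Now take free energy, where the calculation has a barrier of 16.8 kcal/mol in free energy (harmonic, 1 atm) above the separated molecules at ωB97M-V/def2-TZVP//B3LYP-D3(BJ)/def2-SVP in the gas phase. What about the low modes? Treated after Grimme, they give a barrier of 17.7 kcal/mol in free energy (low modes after Grimme, 1 atm) above the separated molecules at ωB97M-V/def2-TZVP//B3LYP-D3(BJ)/def2-SVP in the gas phase. And the standard state? Switch it, and the harmonic treatment yields a barrier of 14.9 kcal/mol in free energy (harmonic, 1 M) above the separated molecules at ωB97M-V/def2-TZVP//B3LYP-D3(BJ)/def2-SVP in the gas phase. The Grimme treatment in that same standard state yields a barrier of 15.8 kcal/mol in free energy (low modes after Grimme, 1 M) above the separated molecules at ωB97M-V/def2-TZVP//B3LYP-D3(BJ)/def2-SVP in the gas phase.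

Now look at the other end of each count. So far you have started from the separated molecules. The two partners also form a complex, and that minimum is a starting point of its own. Counted from there, the step has a barrier of 8.6 kcal/mol in electronic energy above the complex of the two partners at ωB97M-V/def2-TZVP//B3LYP-D3(BJ)/def2-SVP in the gas phase. In free energy, the same complex gives a barrier of 11.2 kcal/mol in free energy (harmonic, 1 M) above the complex of the two partners at ωB97M-V/def2-TZVP//B3LYP-D3(BJ)/def2-SVP in the gas phase. How far apart do the two zeros lie? Counted from the complex of the two partners the barrier in electronic energy at B3LYP-D3(BJ)/def2-SVP in the gas phase is 5.7 kcal/mol higher than counted from the separated molecules. The depth of the complex is no sharp number here: in a double-zeta basis close partners borrow each other's basis functions, and that lowers both the complex and the transition state by a few kcal/mol against the separated molecules.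

Where does the step lead? The step has a reaction energy in electronic energy between the minima at the two ends of the path at ωB97M-V/def2-TZVP//B3LYP-D3(BJ)/def2-SVP in the gas phase that comes to -43.5 kcal/mol. The path shows a reaction energy in electronic energy between the minima at the two ends of the path at B3LYP-D3(BJ)/def2-SVP in the gas phase that comes to -44.8 kcal/mol.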